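The forecaster thought at once of a ring closure of a four-atom chain. The open compound `[CH2:4]=[N:8]/[CH:6]=[C:9](\C)N` has a methylene end, C4, doubly bonded to N8. N8 is joined to C6, and C6 is doubly bonded to C9, the carbon that carries a methyl group and an amino group. In the product `C[C:9]1(N)[CH:6]=[N:8][CH2:4]1` the two chain ends are tied up in a ring of four atoms. C9-C4 forms, C9-C6 drops to a single bond, C6-N8 rises to a double bond, and C4-N8 drops to a single bond.

The forecaster reasoned that bending the chain into so small a ring would cost energy, and that the ring would lie above the open chain. From this the forecaster concluded that the transition state should come late, with the new bond already short. The forecaster argued that the amino group would feed electrons into the open chain and stabilise it, and that this help would be gone once C9 is saturated. The methyl group was expected to add to the cost at the new quaternary carbon. The forecaster thought that some polar help between the chain ends could offset this only slightly. A costly closure was what it expected overall.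

Now to the geometry of the saddle point, where the reacting atoms form a ring of four atoms. The optimised structure has a C9-C4 distance of 2.15 Å at the transition state. The forecast of 2.15 Å for C9-C4 came out exactly right, which counts as a hit. At the far end the ring is closed, with a C9-C4 distance of 1.58 Å at the product end of the path.

The next question is how high the saddle point lies. A word on conventions is needed here: energies are given in electronic energy at B3LYP-D3(BJ)/def2-SVP in the gas phase, unless something else is named, and a barrier is counted from the minimum at the reactant end of the path. The ring compound stands against the open chain with a reaction energy of 11.7 kcal/mol in electronic energy between the minima at the two ends of the path at B3LYP-D3(BJ)/def2-SVP in the gas phase. Two other functionals were tried on the same geometries, and they give a 36.9 kcal/mol barrier in electronic energy above the minimum at the reactant end of the path at M06-2X/def2-TZVP//B3LYP-D3(BJ)/def2-SVP in the gas phase and a 35.0 kcal/mol barrier in electronic energy above the minimum at the reactant end of the path at ωB97M-V/def2-TZVP//B3LYP-D3(BJ)/def2-SVP in the gas phase. The climb on the geometry's own level comes out as a 36.3 kcal/mol barrier in electronic energy above the minimum at the reactant end of the path at B3LYP-D3(BJ)/def2-SVP in the gas phase. On this height, the blind forecast of 40.0 kcal/mol for the barrier in electronic energy above the minimum at the reactant end of the path at B3LYP-D3(BJ)/def2-SVP in the gas phase came out 3.7 kcal/mol too high.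

What remains is how the bonds stand at the top of the climb. For what comes next, the charges are IAO charges and the bond orders are of Wiberg's kind, in the IAO basis. As for the course of the path, the path runs in one stage. Around the ring, the calculation finds C9-C4 with a bond order of 0.49 at the transition state and C9-C6 with a bond order of 1.19. The two bonds to nitrogen appear as C6-N8 with a bond order of 1.65 and C4-N8 with a bond order of 1.30. The methylene carbon carries -0.13 e on C4 at the reactant end of the path and -0.22 e on C4 at the transition state. Its partner carries 0.11 e on C9 at the reactant end of the path and 0.10 e on C9 at the transition state. Counted along the new bond, C9-C4 has covered 49% of the way to its product bond order. Regarding where the saddle point sits on the path, the blind forecast that the transition state would be late does not hold: the saddle point is central.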